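`C[c:9]1[n:5][n:8][cH:2][n:10][n:11]1.COC(=O)[C:4](SC)=[CH2:1]>>COC(=O)[C@@:4]1(SC)[C@:9]2(C)[N:5]=[N:8][C@@H:2]([N:10]=[N:11]2)[CH2:1]1`

`C[c:9]1[n:5][n:8][cH:2][n:10][n:11]1.CC[C:4](C(=O)OC)=[CH2:1]>>CC[C@@:4]1(C(=O)OC)[C@@:9]2(C)[N:5]=[N:8][C@H:2]([N:10]=[N:11]2)[CH2:1]1`

The two reactions shown share their class: either one, taken from left to right as drawn, is a Diels-Alder reaction of an azine with an alkene or allene.

One group separates the two reactions: the methylthio member has a methylthio group on C4 where the ethyl member has an ethyl group. The left-hand side of each reaction holds two molecules: a six-membered ring of four nitrogens and two carbons that carries a methyl group, and an alkene with a methylene end and a methyl ester group. In the ring, C9 bears the methyl group and C2 bears a hydrogen; these two carbons are linked through N5 and N8 on one path and through N11 and N10 on the other. In the alkene, C1 is the methylene end, and C4 bears the ester group and the varied group. The right-hand side of each reaction is one bridged molecule, with C9 and C2 as its bridgeheads. Two new bonds form in both members, C9-C4 and C2-C1, and these give a third bridge made of C4 and C1. The double bond C4-C1 is gone: C4-C1 drops to a single bond. N5-N8 rises to a double bond, and N11-N10 does too. The ring bonds C9-N5, C9-N11, N8-C2 and N10-C2 each drop to a single bond. The varied group sits directly on C4, an atom whose bonds change. On the left-hand side that atom is an alkene carbon; on the right-hand side it is a ring carbon bonded to C9 and C1.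

The structures of reactants and products were optimised once, in the gas phase, and both media use them; either member's reaction energy is a difference between the separate, relaxed molecules of the two sides: right-hand side less left-hand side; lower means further towards the negative; at 1.0 kcal/mol or less apart, two reaction energies are too close to call; only the medium changes; the reaction energies stay electronic and at B3LYP-D3(BJ)/def2-SVP.

In the gas phase the reaction energy of the methylthio member is -16.1 kcal/mol and that of the ethyl member -18.6 kcal/mol; the ethyl member's reaction energy is the lower of the two, by 2.5 kcal/mol.

The reaction energies in a conductor-like polarizable continuum model of toluene are -14.8 kcal/mol (the methylthio member) and -17.9 kcal/mol (the ethyl member); the two differ by 3.1 kcal/mol, with the ethyl member the lower.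

The difference, the ethyl member's reaction energy less the methylthio member's, is itself a reaction energy: that of a formal exchange, the ethyl member's reaction run forwards and the methylthio member's run backwards.

As the medium changes, the methylthio member's reaction energy shifts by +1.3 kcal/mol, the ethyl member's by +0.7 kcal/mol: the difference goes from -2.5 kcal/mol to -3.1 kcal/mol, a change of 0.6 kcal/mol.

Within the class (319 counted pairs from 277 reactions), this change of medium shifts a reaction energy by 0.9 kcal/mol and the difference within a pair by 0.4 kcal/mol, median sizes; in eight pairs out of ten the difference changes by at most 0.7 kcal/mol; 233 pairs can be ranked in the gas phase, and in the conductor-like model of toluene the ranking is unchanged in 217, reversed in none and lost, as too close, in 16; this pair was itself counted for the class.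

Given a further pair from this class, the difference in the conductor-like model of toluene can be put equal to the one in the gas phase, a rule that is off by 0.7 kcal/mol or less eight times out of ten; of the 233 ranked pairs the ranking survives in 217; single reaction energies are shifted at least twice as much, 0.9 kcal/mol against 0.4 kcal/mol in the median; the counts compare one setting with the other and give no verdict on the continuum model.

Held against that rule, this pair's difference changes by 0.6 kcal/mol, within the rule's 0.7 kcal/mol; and the ethyl member keeps the lower reaction energy from the gas phase to the conductor-like model of toluene.

How often such an estimate holds was counted on some computed cases of the class; for further cases it may hold less often.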